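The ring of atoms in which the bonds change at the saddle point holds four atoms, and the labels of all but the moving hydrogen stand in the reaction: `CC(C)(C)C[NH2:3].C[CH2:4][CH:5]=O>>CC(C)(C)C[NH:3][CH:5]=O.C[CH3:4]`. A class here gathers steps in which the same bonds change; in this step a carbon-hydrogen bond forms, a carbon-nitrogen bond forms, a carbon-carbon bond breaks and a hydrogen-nitrogen bond breaks; its fellow members are steps that start from two molecules, from a public data set, recomputed here. The class takes in which changing bonds share an atom and leaves out all else in a structure; in size the members go up to 10 non-hydrogen atoms.

What are the two molecules? One is a primary amine that carries a neopentyl group. Its nitrogen, N3, bears H3, another hydrogen and a methylene carbon, and that methylene carbon is joined to a quaternary carbon with three methyl groups. The other molecule is propanal, an aldehyde with a chain of three carbons. Its carbonyl carbon, C5, has a double bond to oxygen, a single bond to a hydrogen and a single bond to C4. C4 is a methylene carbon that bears two hydrogens and the terminal methyl group. No atom in either molecule carries a formal charge as drawn.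

Which bonds are lost, and which take their place? On the amine, N3-H3 breaks. In the aldehyde, C4-C5 breaks, which parts the carbonyl carbon from its ethyl chain. H3-C4 forms, and N3-C5 forms. Each of these four bonds joins two neighbours in the ring at the saddle point, and each ring atom has one bond lost and one bond new.

What is new in the products? One product is a formamide, in which N3 now bears C5, the neopentyl group and one hydrogen. The other is ethane, in which C4 now bears the former H3 where the carbonyl carbon stood.

One level throughout, B3LYP-D3(BJ)/def2-SVP, gas phase, geometries and harmonic frequencies included; in this class two molecules meet at the saddle point; each barrier is taken from the separated molecules. Vibrations keep half a quantum each even at absolute zero: the zero-point energy; its change on the way to the saddle point goes into the barrier. This step has an electronic barrier of 58.3 kcal/mol; with zero-point energy it stands at 56.5 kcal/mol: a correction of -1.8 kcal/mol. -1.9 kcal/mol is the median correction over 88 of the class's steps, and -2.9 kcal/mol to -0.5 kcal/mol holds four in five of them; the step told here lies inside that range. With 1.9 kcal/mol taken off, the electronic barrier met the barrier with zero-point energy within 1.4 kcal/mol in at least four of five counted steps; the same serves for a further step of the class. Checked on this step itself: 56.4 kcal/mol from the rule, 56.5 kcal/mol from the calculation, a distance of 0.1 kcal/mol, inside the margin.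

How often such an estimate holds was counted on some computed cases of the class; for further cases it may hold less often.

B3LYP-D3(BJ)/def2-SVP puts this step's electronic barrier too low: on the same geometries ωB97M-V/def2-TZVP gives 65.6 kcal/mol.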